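Notes to self on the hydrogen shift in `[CH:6]1=[N:8]CCCO1`. The ring of atoms in which the bonds change has three members at the saddle point: C6, H6 and N8. With labels the reactant reads `C1CO[CH:6]=[N:8]C1`, and the whole step is `C1CO[CH:6]=[N:8]C1>>C1C[O+]=[C-:6][NH:8]C1`.

Reading the drawings: the reactant is a six-membered ring in which C6 sits between the ring oxygen and N8, carries H6, and is drawn with a double bond to N8. In the product `C1C[O+]=[C-:6][NH:8]C1` the hydrogen stands on nitrogen. C6-H6 breaks, N8-H6 forms, and C6-N8 drops to a single bond. The product drawing puts a formal negative charge on C6 and a formal positive charge on the oxygen, now drawn doubly bonded to C6. The three methylene groups of the ring keep all their bonds. The hydrogen moves from one atom to its direct neighbour, so the three reacting atoms are all there is to the ring at the saddle point.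

Geometry: the saddle point and the minima on both sides were optimised at B3LYP-D3(BJ)/def2-SVP in the gas phase. Every other level is a single point on those geometries.

Questions to keep open while reading on. How high is the barrier for this shift? What does each of the other levels give for it? How much does the number move when the level changes, and which way?

Convention before any number: energies are given in electronic energy at B3LYP-D3(BJ)/def2-SVP in the gas phase, unless something else is named, and a barrier is counted from the minimum at the reactant end of the path.

Barriers. At the geometry's own level the calculation gives a 75.2 kcal/mol barrier in electronic energy above the minimum at the reactant end of the path at B3LYP-D3(BJ)/def2-SVP in the gas phase. With the dispersion term left off, it gives a 75.1 kcal/mol barrier in electronic energy above the minimum at the reactant end of the path at B3LYP/def2-SVP//B3LYP-D3(BJ)/def2-SVP in the gas phase. Next in the list of levels comes a 75.1 kcal/mol barrier in electronic energy above the minimum at the reactant end of the path at M06-2X/def2-TZVP//B3LYP-D3(BJ)/def2-SVP in the gas phase. The fourth level gives a 74.0 kcal/mol barrier in electronic energy above the minimum at the reactant end of the path at ωB97M-V/def2-TZVP//B3LYP-D3(BJ)/def2-SVP in the gas phase.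

Reaction energies, same order of levels. The calculation gives a reaction energy of 29.7 kcal/mol in electronic energy between the minima at the two ends of the path at B3LYP-D3(BJ)/def2-SVP in the gas phase. Then comes a reaction energy of 29.7 kcal/mol in electronic energy between the minima at the two ends of the path at B3LYP/def2-SVP//B3LYP-D3(BJ)/def2-SVP in the gas phase. The third entry is a reaction energy of 29.2 kcal/mol in electronic energy between the minima at the two ends of the path at M06-2X/def2-TZVP//B3LYP-D3(BJ)/def2-SVP in the gas phase. The fourth is a reaction energy of 28.1 kcal/mol in electronic energy between the minima at the two ends of the path at ωB97M-V/def2-TZVP//B3LYP-D3(BJ)/def2-SVP in the gas phase.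

Now the shifts of the barrier, same order again. As for the dispersion term, at B3LYP-D3(BJ)/def2-SVP, in electronic energy, the D3(BJ) dispersion term moves the barrier, counted from the minimum at the reactant end of the path, by 0.1 kcal/mol, which counts as about the same. Set against B3LYP-D3(BJ)/def2-SVP, M06-2X/def2-TZVP//B3LYP-D3(BJ)/def2-SVP moves the barrier, counted from the minimum at the reactant end of the path, by 0.1 kcal/mol, which counts as about the same, both in electronic energy in the gas phase. Set against B3LYP-D3(BJ)/def2-SVP, ωB97M-V/def2-TZVP//B3LYP-D3(BJ)/def2-SVP lowers the barrier, counted from the minimum at the reactant end of the path, by 1.2 kcal/mol, both in electronic energy in the gas phase.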